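`[CH2:1]=[S+:9][O-:7].c1coc(C[C:5]#[CH:8])n1`

Five atoms, one ring: that is where I start. The ring holds C1, S9, O7, C5 and C8. Here is the step as drawn: `[CH2:1]=[S+:9][O-:7].c1coc(C[C:5]#[CH:8])n1>>c1coc(C[C:5]2=[CH:8][CH2:1][S:9][O:7]2)n1`. As drawn, from left to right, this step is a 1,3-dipolar cycloaddition of a sulfine (a thiocarbonyl oxide) to an alkyne.

I read the left side now. C1 is a methylene end, double-bonded to S9. S9 carries the positive charge, O7 carries the negative one, and the two are joined. In the second molecule, C5 and C8 share the triple bond. C8 bears the terminal hydrogen. C5 bears the methylene link to the ring with nitrogen and oxygen.

Now the right side. C1-C8 is a new bond. O7-C5 is a new bond, and it closes the ring. C1-S9 drops to a single bond. C8-C5 drops to a double bond. S9 and O7 stay joined, and both formal charges are gone.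

That settles the drawing. The energy is still open. How high is the saddle point? From where do I count it? Does the number stay put when the method changes?

I fix my convention first: unless the sentence names something else, read every energy as electronic energy at ωB97M-V/def2-TZVP on geometries from B3LYP-D3(BJ)/def2-SVP in the gas phase and every barrier as measured from the separated molecules. The separated molecules are my first zero. For the climb to the saddle point I have a barrier of 19.8 kcal/mol above the separated molecules, in electronic energy at ωB97M-V/def2-TZVP//B3LYP-D3(BJ)/def2-SVP in the gas phase.

Two molecules can also meet before they react. I take their complex, the minimum at the reactant end of the path, as my second zero. The same saddle point then carries a barrier of 25.4 kcal/mol above the complex of the two partners, in electronic energy at ωB97M-V/def2-TZVP//B3LYP-D3(BJ)/def2-SVP in the gas phase. I now hold two numbers for one saddle point. I keep both.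

How far apart do the two zeros lie at the geometry's own level? Counted from the complex of the two partners the barrier in electronic energy at B3LYP-D3(BJ)/def2-SVP in the gas phase is 8.9 kcal/mol higher than counted from the separated molecules. Keep basis-set superposition in mind: with a double-zeta basis, partners that sit close use each other's basis functions, so the complex and the saddle point both come out a few kcal/mol too low relative to the separated molecules.

Now I change the second thing. I freeze the structures and swap only the method. Level after level on the same structures (the saddle point and the minima on both sides, from B3LYP-D3(BJ)/def2-SVP), the barrier in electronic energy above the separated molecules in the gas phase reads 9.9 kcal/mol at B3LYP-D3(BJ)/def2-SVP, 14.8 kcal/mol at B3LYP/6-31G(d), 15.3 kcal/mol at PBE0-D3(BJ)/def2-TZVP and 19.8 kcal/mol at ωB97M-V/def2-TZVP. I take the shifts one at a time, each against the geometry's own level. Going from B3LYP-D3(BJ)/def2-SVP to B3LYP/6-31G(d)//B3LYP-D3(BJ)/def2-SVP, in electronic energy in the gas phase, raises the barrier, counted from the separated molecules, by 4.9 kcal/mol. Next, going from B3LYP-D3(BJ)/def2-SVP to PBE0-D3(BJ)/def2-TZVP//B3LYP-D3(BJ)/def2-SVP, in electronic energy in the gas phase, raises the barrier, counted from the separated molecules, by 5.4 kcal/mol.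

I leave the barrier now. Where does the step lead? The path ends with a reaction energy that comes to -49.5 kcal/mol between the minima at the two ends of the path, in electronic energy at ωB97M-V/def2-TZVP//B3LYP-D3(BJ)/def2-SVP in the gas phase. I also note a reaction energy that comes to -59.3 kcal/mol between the minima at the two ends of the path, in electronic energy at B3LYP-D3(BJ)/def2-SVP in the gas phase.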